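In `FC(F)(F)[C:5]#[CH:1].CCO[BH:4]OCC>>CCO[B:4](OCC)[C:5](C(F)(F)F)=[CH2:1]` I have to make C5-B4 and C1-H4 and break B4-H4. The step drawn here, read from left to right, is a hydroboration of an alkyne by a free monomeric borane, boron and hydrogen adding to one side over four centres. Partner A is `[CH:1]#[C:5]C(F)(F)F`, which bears C1 and C5, and partner B is `CCO[BH:4]OCC`, which bears B4 and H4.

I read the substituents next. C5 carries the trifluoromethyl group, and C1 carries one hydrogen. B4 carries two ethoxy groups and H4. On the right, boron sits on C5, the carbon with the trifluoromethyl group, and the former H4 sits on C1. C1 now has two hydrogens. C5-C1 is drawn triple on the left and double on the right. The ethoxy groups and the trifluoromethyl group stay where they are drawn.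

That leaves me with three questions. How far apart are the reacting atoms at the saddle point? Which new bond has come further? What does the climb cost? I take the geometry before any energy.

Lengths come first. The optimised saddle point has lengths of 1.89 Å for C5-B4 and 1.75 Å for C1-H4 and 1.27 Å for B4-H4 at the transition state. I need the ends of the path beside these. The reactant end has a B4-H4 distance of 1.21 Å at the reactant end of the path. The product end has a C5-B4 distance of 1.59 Å at the product end of the path and a C1-H4 distance of 1.09 Å.

Distances tell me where the atoms are. I still need a measure of progress, so I turn to bond orders. The charges are IAO charges and the bond orders are of Wiberg's kind, in the IAO basis, at B3LYP-D3(BJ)/def2-SVP. I take the changing bonds one at a time. C5-B4 stands at 48% of its change in bond order at the transition state, and C1-H4 stands at 18% of its change in bond order. Then at the transition state, C5-B4 is further along than C1-H4. The orders themselves say the same thing: the bond order of C1-H4 at the transition state, 0.17, is smaller than that of C5-B4, 0.45. Now the bond that breaks. B4-H4 stands at 27% of its change in bond order at the transition state. What of C5-C1? The saddle point has a C5-C1 bond order of 2.32.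

Where does this place the saddle point on the path? On average the three forming and breaking bonds stand at 31% of their change in bond order. The saddle point is early, and the path has a single stage.

Now the electrons. Has charge moved between the two molecules, and which partner gives it? Partner A has given up 0.13 e of charge at the transition state, and partner B has taken up 0.13 e of charge at the transition state. I check one atom of partner A. For C1 I read -0.12 e on C1 at the reactant end of the path and -0.02 e on C1 at the transition state.

Next comes the height of the climb. Energies are given in electronic energy at ωB97M-V/def2-TZVP//B3LYP-D3(BJ)/def2-SVP in the gas phase and a barrier is counted from the complex of the two partners, unless something else is named. The calculation gives a barrier of 40.7 kcal/mol above the complex of the two partners, in electronic energy at ωB97M-V/def2-TZVP//B3LYP-D3(BJ)/def2-SVP in the gas phase.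

What does it cost to bend each partner into shape? The electronic distortion energy of partner B at B3LYP-D3(BJ)/def2-SVP in the gas phase, 29.5 kcal/mol, is larger than that of partner A, 8.2 kcal/mol. Between the two bent partners the calculation has an electronic interaction energy of -5.2 kcal/mol between the two distorted partners at the transition state at B3LYP-D3(BJ)/def2-SVP in the gas phase.

Where does the step end? The path closes with a -50.9 kcal/mol reaction energy between the minima at the two ends of the path, in electronic energy at ωB97M-V/def2-TZVP//B3LYP-D3(BJ)/def2-SVP in the gas phase.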